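What does the drawing vouch for, before anyone computes anything? `c1cc(cc2C(C[C@@H](N(C(=O)OC)c12)[CH:6]=[CH2:9])=O)Cl.C1C(CCCC1)[C:4]#[N+:7][O-:2]>>COC(=O)N1c2c(cc(Cl)cc2)C(=O)C[C@@H]1[C@H:6]1[O:2][N:7]=[C:4]([CH2:9]1)C1CCCCC1`. C9 is the terminal methylene of a vinyl group. C6, its partner in the double bond, holds one hydrogen and is joined to the ring carbon that bears the ring nitrogen, and that nitrogen carries a methoxycarbonyl group. On the other molecule, C4 carries a cyclohexyl group and is triple-bonded to N7, which bears a positive formal charge, while O2 bears a negative one. This is a cycloaddition of a nitrile oxide to a terminal alkene. Two bonds must form, C9-C4 and C6-O2. C9-C6 becomes a single bond, C4-N7 becomes a double bond, and the product shows a new five-membered ring. What the drawing cannot supply is any length or energy at the saddle point.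

What could be argued from the structures? The forecaster was shown the structures, the bonds that change, the method and the questions, and no number. The forecaster reasoned that both new bonds should form in one transition state, though unequally. The forecaster reasoned that C4 should bond well to C9 because carbon would be the softer end and C9 would have no substituent. The forecaster expected C6-O2 to be the longer bond because C6 would carry the ring carbon and oxygen would be the more compact end. For the barrier, the forecaster judged that the alkene should react like an ordinary alpha-olefin. It thought the nearby carbamate nitrogen would have only a small inductive effect. It reasoned that alkyl substitution should bring the barrier slightly under that of a nitrile oxide with ethylene. It reasoned that dispersion attraction in the gas phase should lower the barrier further.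

Whose numbers will test this? Behind both geometries and energies stands a neural network potential, OrbMol v2. The potential imitates ωB97M-V/def2-TZVPD. A small network trained on related steps at the potential's target DFT level corrected both geometries and energies. Numbers mean gas-phase electronic energy, measured from the isolated molecules.

How long are the two forming bonds at the saddle point? The optimised structure has a C9-C4 separation of 2.17 Å and C6-O2 at 2.24 Å in the transition state. The finished ring has C9-C4 measuring 1.51 Å at the path's product end and C6-O2 at 1.44 Å at the path's product end. The blind forecast of 2.24 Å for C9-C4 at the transition state is 0.07 Å longer than the calculated value. As for the carbon-oxygen contact, the guess of 2.42 Å for C6-O2 is 0.18 Å longer than the calculated value.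

Lengths alone leave open how much bonding exists there. GFN2-xTB provided the Wiberg bond orders and the charges. The new contacts show a C9-C4 bond order of 0.27 at the saddle and a C6-O2 bond order of 0.20. And what of the bonds inside the two reactants? The saddle point carries a C9-C6 bond order of 1.68 at the transition state, a C4-N7 bond order of 2.11 and an N7-O2 bond order of 1.36.

How high does the step climb? The computation finds an 8.8 kcal/mol barrier. The blind guess of 10.0 kcal/mol for the barrier lies 1.2 kcal/mol over the calculated value. The barrier rests on one initial conformer.

One question remains: where does the step finish? The balance between the two sides is an energy change of -49.3 kcal/mol, between the separated, relaxed molecules of the two sides.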